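`CO[C:4]([CH:6]=[CH2:9])=[CH2:8].C/[CH:2]=[CH:1]/C#N>>CO[C:4]1=[CH:6][CH2:9][C@@H:1](C#N)[C@H:2](C)[CH2:8]1`

`CO[C:4]([CH:6]=[CH2:9])=[CH2:8].C/[CH:2]=[CH:1]/[N+](=O)[O-]>>CO[C:4]1=[CH:6][CH2:9][C@H:1]([N+](=O)[O-])[C@@H:2](C)[CH2:8]1`

The two reactions drawn here belong to one class: read from left to right, each is a Diels-Alder reaction.

The cyano member and the nitro member share one diene, a chain of four carbons, C8, C4, C6 and C9, with double bonds C4-C8 and C6-C9 and a methoxy group on C4. They also share the frame of the second molecule: an alkene C1-C2 with a methyl group on C2. In each member two bonds form, C9-C1 and C8-C2. Of the bonds as drawn, none breaks. C9-C6 drops to a single bond, C4-C8 drops to a single bond, C1-C2 drops to a single bond, and C6-C4 rises to a double bond. The one group that is changed stands on C1, an atom that receives a new bond: in the cyano member it is a cyano group, bound through its carbon, and in the nitro member a nitro group, bound through its nitrogen, which carries a formal positive charge, with a formal negative charge on one oxygen. Each product is a six-membered carbocycle of C4, C6, C9, C1, C2 and C8, with a ring double bond at C4-C6 bearing the methoxy group, the methyl group on C2 and the changed group on C1, both of these carbons drawn as stereocentres.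

The energies at both levels rest on the geometries optimised at B3LYP-D3(BJ)/def2-SVP; for either member a barrier is the height above the separated molecules; which barrier is the lower is said only for gaps over 1.0 kcal/mol; the numbers compared are electronic energies in the gas phase.

The barriers at M06-2X/def2-TZVP are 21.5 kcal/mol for the cyano member and 15.0 kcal/mol for the nitro member; between the two lies a gap of 6.5 kcal/mol, the nitro member being the lower.

The cyano member comes to a barrier of 22.2 kcal/mol at ωB97M-V/def2-TZVP, the nitro member to one of 15.9 kcal/mol, a gap of 6.3 kcal/mol with the nitro member as the lower.

With the change of level the cyano member's barrier moves by +0.7 kcal/mol and the nitro member's by +0.9 kcal/mol; the gap between the two, counted as the nitro member's barrier less the cyano member's, changes from -6.5 kcal/mol to -6.3 kcal/mol, by 0.2 kcal/mol.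

Taking the counted pairs of the class together, 3,577 pairs of 3,821 reactions, a barrier's move has a median size of 0.8 kcal/mol, a gap's move one of 0.2 kcal/mol, and eight of ten gaps move by no more than 0.3 kcal/mol; counted over the 1,957 pairs whose gap is called at M06-2X/def2-TZVP: the same order at ωB97M-V/def2-TZVP in 1,832, the other order in none, too close to call in 125; this pair is among those counted.

For a further pair of this class, carry the gap over from M06-2X/def2-TZVP to ωB97M-V/def2-TZVP unchanged and allow 0.3 kcal/mol, which covers eight cases of ten; a barrier by itself moves by 0.8 kcal/mol in the median, at least twice as far as a gap (0.2 kcal/mol); these numbers are on the change of level alone, not on how true either level is.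

For this pair the gap's move is 0.2 kcal/mol: within the 0.3 kcal/mol that covers eight cases of ten; and the order stands: the lower barrier is the nitro member's at M06-2X/def2-TZVP and at ωB97M-V/def2-TZVP.

How often such an estimate holds was counted on some computed cases of the class; for further cases it may hold less often.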